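The labels on the reacting atoms name the bonds that have to be made and broken in `C[C@H:2]1[CH:3]=[C:5](c2ccc(F)cc2)[CH2:8][C:1](=O)[O:9]1>>C/[CH:2]=[CH:3]\[C:5](c1ccc(F)cc1)=[CH2:8].O=[C:1]=[O:9]`. As drawn, from left to right, this step is a retro-hetero-Diels-Alder loss of carbon dioxide from a 3,6-dihydro-2-pyranone to a diene. The reactant `C[C@H:2]1[CH:3]=[C:5](c2ccc(F)cc2)[CH2:8][C:1](=O)[O:9]1` is a six-membered ring that contains the ester group, with C1, O9, C2, C3, C5 and C8 as its ring atoms in that sequence. C1 is the carbonyl carbon: it carries the exocyclic oxygen and is bonded to the ring oxygen O9 and to C8. O9 links C1 to C2. C2 is a stereocentre that bears a methyl group and one hydrogen and joins O9 to C3. C3 bears one hydrogen and is joined to C5 by the one carbon-carbon double bond of the ring. C5 carries the para-fluorophenyl group, and C8 is a methylene group between C5 and C1. Two bonds break, C8-C1 and C2-O9, and these open the ring at two places. C5-C3 drops to a single bond. C8-C5 rises to a double bond, and so does C3-C2. O9-C1 also rises to a double bond, which gives C1 two doubly bonded oxygens in carbon dioxide, `O=C=O`. The other product, `[CH2:8]=[C:5](/[CH:3]=[CH:2]\C)c1ccc(F)cc1`, is an open-chain diene: C8 is now a methylene end, C5 keeps the fluorophenyl group, and C2 has lost its stereocentre and bears the methyl group cis to C5 across C3-C2. Barriers from the reactant at its lowest located minimum, in electronic energy, in the gas phase, on geometries optimised at B3LYP-D3(BJ)/def2-SVP. At B3LYP-D3(BJ)/def2-SVP this step's barrier is 41.9 kcal/mol, at ωB97M-V/def2-TZVP 48.4 kcal/mol: a move by +6.5 kcal/mol. For that change the class's median is +5.8 kcal/mol over 476 steps computed alike; eight of ten lie between +4.9 kcal/mol and +7.3 kcal/mol; this step lies inside that span. For a next step of this class computed alike: add the class's median to the barrier at B3LYP-D3(BJ)/def2-SVP and allow for 1.5 kcal/mol: so near the sum came to the barrier at ωB97M-V/def2-TZVP in eight of ten or more of these steps. Held against this step: the sum, 47.7 kcal/mol, lies 0.7 kcal/mol from the barrier at ωB97M-V/def2-TZVP, 48.4 kcal/mol: inside the allowance.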